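All that the forecaster could see were the drawn structures, the bonds that change, the level, the medium and the quantities asked for; no number of the calculation was open to it, neither an energy nor a length. The step as drawn is `C[S:7]Cc1cccc(F)c1.C[CH:8](C)[Cl:2]>>C[S@@+:7](Cc1cccc(F)c1)[CH:8](C)C.[Cl-:2]`. As drawn, from left to right, this step is a bimolecular alkylation of a sulfide by an alkyl halide to a sulfonium salt. Partner A is `C[S:7]Cc1cccc(F)c1`, which bears S7, and partner B is `C[CH:8](C)[Cl:2]`, which bears Cl2 and C8. In partner A, S7 is joined to a methyl group and to a benzylic methylene group, and the ring on that methylene carries a fluorine in the meta position. In partner B, C8 carries two methyl groups, one hydrogen and Cl2. Two changes lead to the products: S7-C8 forms, and C8-Cl2 breaks. S7 ends with three carbon neighbours and a formal positive charge, and Cl2 leaves as chloride with a formal negative charge.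

The forecaster reasoned that a neutral sulfide and a neutral alkyl chloride would have to separate charge on the way to a cation and an anion. The forecaster judged that the meta fluorine would pull mildly by induction and would leave the sulfur lone pairs slightly less available. The forecaster argued that the two methyl groups on C8 would obstruct the approach of the sulfur and would raise the barrier. The forecaster thought chloride a decent leaving group and no excellent one. The forecaster concluded that the barrier should be that of a sluggish reaction. At the transition state C8-Cl2 should be stretched well beyond its normal length, and S7-C8 should still be long. The forecaster reasoned that an uphill product side and a secondary carbon would carry the geometry past the midpoint of the bond exchange. C8 should then be close to planar, and the chloride should have moved well away. The forecaster concluded that the transition state would be late.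

The calculation now speaks to these points one at a time, beginning with the shape of the path. The path has a single stage. The bond to chlorine is the first question. The path opens with C8-Cl2 measuring 1.86 Å at the reactant end of the path, and the optimised transition state has C8-Cl2 measuring 2.55 Å at the transition state. The forecast of 2.45 Å for C8-Cl2 came out 0.10 Å too short, which counts as a hit. The sulfur side is the next question. The product end of the path has S7-C8 measuring 1.86 Å at the product end of the path, and the transition state has S7-C8 measuring 2.66 Å at the transition state. The forecast of 2.45 Å for S7-C8 came out 0.21 Å too short.

The bond orders are of Wiberg's kind, in the IAO basis, at B3LYP-D3(BJ)/ma-def2-SVP (with p functions on hydrogen). The computed transition state shows a bond order of 0.28 for S7-C8 at the transition state and a bond order of 0.33 for C8-Cl2. S7-C8 has made 31% of its change in bond order, and C8-Cl2 has made 64% of its change in bond order. On average the two forming and breaking bonds stand at 48% of their change in bond order. On the place of this structure along the path, the blind forecast that the transition state would be late does not hold: the transition state is central. Between the two bonds, along the path C8-Cl2 changes before S7-C8.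

What remains is the height of the climb, and for that the energies are needed. Energies are given in free energy (low modes after Grimme, 1 M) at ωB97M-V/def2-TZVP//B3LYP-D3(BJ)/ma-def2-SVP (with p functions on hydrogen) in a conductor-like polarizable continuum model of acetonitrile, unless something else is named, and a barrier is counted from the complex of the two partners; the geometries were optimised in that medium too. The frontier orbitals of the two partners come first. The calculation places the HOMO of partner A at -6.3 eV at B3LYP-D3(BJ)/ma-def2-SVP (with p functions on hydrogen) and the LUMO of partner B at 0.1 eV at B3LYP-D3(BJ)/ma-def2-SVP (with p functions on hydrogen). The gap from the HOMO of partner B to the LUMO of partner A at B3LYP-D3(BJ)/ma-def2-SVP (with p functions on hydrogen), 7.3 eV, is larger than the gap from the HOMO of partner A to the LUMO of partner B at B3LYP-D3(BJ)/ma-def2-SVP (with p functions on hydrogen), 6.4 eV. The next question is what each partner pays in distortion at the transition state. The electronic distortion energy of partner B at B3LYP-D3(BJ)/ma-def2-SVP (with p functions on hydrogen) in a conductor-like polarizable continuum model of acetonitrile, 23.3 kcal/mol, is larger than that of partner A, 0.1 kcal/mol. Against that distortion stands an electronic interaction energy of -9.6 kcal/mol between the two distorted partners at the transition state at B3LYP-D3(BJ)/ma-def2-SVP (with p functions on hydrogen) in a conductor-like polarizable continuum model of acetonitrile. For the step as a whole, the calculation finds a reaction energy in free energy (low modes after Grimme, 1 M) between the minima at the two ends of the path at ωB97M-V/def2-TZVP//B3LYP-D3(BJ)/ma-def2-SVP (with p functions on hydrogen) in a conductor-like polarizable continuum model of acetonitrile that comes to -1.9 kcal/mol. Two barriers close the account. The first figure for the climb itself is a barrier of 13.9 kcal/mol in electronic energy above the separated molecules at B3LYP-D3(BJ)/ma-def2-SVP (with p functions on hydrogen) in a conductor-like polarizable continuum model of acetonitrile. The second figure is a barrier of 25.5 kcal/mol in free energy (low modes after Grimme, 1 M) above the complex of the two partners at ωB97M-V/def2-TZVP//B3LYP-D3(BJ)/ma-def2-SVP (with p functions on hydrogen) in a conductor-like polarizable continuum model of acetonitrile. The blind forecast of 28.0 kcal/mol for the barrier in free energy (low modes after Grimme, 1 M) above the complex of the two partners at ωB97M-V/def2-TZVP//B3LYP-D3(BJ)/ma-def2-SVP (with p functions on hydrogen) in a conductor-like polarizable continuum model of acetonitrile came out 2.5 kcal/mol too high.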